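The forecaster could see the two drawn structures, the list of bonds that change, and the name of the method. It could see no energy, no optimised geometry and no bond order. The reactant is `C[CH:3]1[C:1](O)([CH:7]=O)[C:9]1(C)C`, the product `C[CH:3]([CH:7]=O)[C:1](O)=[C:9](C)C`.

What do the structures alone say? C1, C3 and C9 make a ring of three carbon atoms. C1 carries the hydroxyl group and the formyl carbon C7, C9 carries two methyl groups, and C3 carries one methyl group. In the product the ring is open. C9-C3 breaks. C1-C7 breaks. C3-C7 forms, so the formyl group ends up on the neighbouring carbon. C1-C9 rises to a double bond, and the hydroxyl group now stands on an alkene carbon.

How did the forecaster get from there to a barrier? The forecaster reasoned that the hydroxyl oxygen would push electron density into the ring and so help to open it. It thought that C9 could take up partial positive character. C3 was expected to become carbanion-like and to attack the carbonyl carbon C7. The forecaster argued that a formyl group should migrate easily, since its carbonyl pi system could bridge two carbons at once. Against these helps it reasoned that a ring bond would have to be cut while the new bond to C7 would compensate only in part.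

What geometry did it picture? The forecaster pictured a bridged arrangement in which C7 would sit roughly between C1 and C3. The old bond to C7 should then be well stretched but still present, and the new one was expected to be slightly longer. With the ring bond partly broken and the double bond partly formed, the transition state was expected to lie midway between the two ends.

Now the calculated geometry, beginning with the new bond. The reacting atoms form a ring of four atoms at the saddle point, and the optimised structure has a C3-C7 distance of 1.59 Å at the transition state. The forecast of 2.05 Å for C3-C7 is 0.46 Å longer than the calculated value.

The bond that the formyl group leaves comes next. It starts from a C1-C7 distance of 1.49 Å at the reactant end of the path, and the saddle point shows a C1-C7 distance of 1.58 Å at the transition state. On this length, the forecast of 1.95 Å for C1-C7 is 0.37 Å longer than the calculated value.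

Where is the ring bond at that point? The computed structure has a C9-C3 distance of 2.16 Å, and C9-C3 makes up 61% of the stretching of the three forming and breaking bonds in the imaginary mode.

How far has each bond come? A word on the measure is needed: by bond order is meant the Wiberg bond order in the IAO basis, by charge the IAO charge, at B3LYP-D3(BJ)/def2-SVP. By that measure C3-C7 has made 83% of its change in bond order at the transition state, and C1-C7 has made 23% of its change in bond order. For the ring bond, C9-C3 has made 61% of its change in bond order. Over all of them, the three forming and breaking bonds have made 56% of their change in bond order on average. As to the place of the saddle point between the two ends, the blind forecast that the transition state would be central holds: this is a central transition state.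

What remains is the height of the climb. For the energies, the level is M06-2X/def2-TZVP//B3LYP-D3(BJ)/def2-SVP in the gas phase and the energies are given in electronic energy, unless something else is named; a barrier is counted from the minimum at the reactant end of the path. The calculation finds a 66.4 kcal/mol barrier in electronic energy above the minimum at the reactant end of the path at M06-2X/def2-TZVP//B3LYP-D3(BJ)/def2-SVP in the gas phase. The blind forecast of 33.0 kcal/mol for the barrier in electronic energy above the minimum at the reactant end of the path at M06-2X/def2-TZVP//B3LYP-D3(BJ)/def2-SVP in the gas phase lies 33.4 kcal/mol under the calculated value.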